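Let us put both molecules on the board, `C[C:2](=[O:1])[C:6](C)=[CH2:9]` and `C[CH:11]([OH:5])[NH2:8]`, and read the groups before we do anything else. In the first, C2 is a carbonyl carbon: it carries O1, a methyl group and C6. Next door, C6 carries a second methyl group and a double bond to the methylene end C9. In the second molecule, C11 carries a methyl group, a hydrogen, the amino nitrogen N8 and the hydroxyl oxygen O5, and H5 is bonded to that oxygen.

The whole step, as drawn, is `C[C:2](=[O:1])[C:6](C)=[CH2:9].C[CH:11]([OH:5])[NH2:8]>>C[CH:11]=[O:5].C[C:2]1([NH2:8])[O:1][C:6]1(C)[CH3:9]`. On the right we find `C[CH:11]=[O:5]` and `C[C:6]1([CH3:9])[O:1][C:2]1(C)[NH2:8]`. What has to happen, then? Three bonds form: H5-C9, N8-C2 and C6-O1. Two bonds break: O5-H5 and C11-N8. Three more change their order as drawn: C11-O5 rises to a double bond, and C2-O1 and C6-C9 each drop to a single bond.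

Let us read the right-hand side with care. C6 now carries two methyl groups, one of them built on C9. C2 holds the amino group and its old methyl group, and C2, O1 and C6 make up a ring of three atoms. C11 keeps its methyl group and its hydrogen. Now we walk round the reacting atoms: O5, H5, C9, C6, O1, C2, N8, C11, and back to O5. At the transition state they form a ring of eight atoms.

What would one expect from these structures alone? The forecaster reasoned that the conjugation of the carbonyl group with the alkene would be lost and that the new ring at O1 would have to be assembled in the same saddle. It reasoned that the product side should lie above the complex, so the transition state should look like the product and be late. The forecaster argued that such a saddle would be geometrically awkward and electronically poor, and it guessed a figure for the barrier. The forecaster expected O5-H5 to go before C11-N8, with the light hydrogen moving first and the heavy-atom cleavage completing late. It thought the hydrogen shift and the heavy-atom reorganisation would be separated in time, so the path through the single saddle should run in two stages.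

Now we turn to the calculation, and we fix our conventions. Unless something else is named, an energy here is an electronic energy at B3LYP-D3(BJ)/def2-SVP in the gas phase, and a barrier is counted from the complex of the two partners. By bond order is meant the Wiberg bond order in the IAO basis, by charge the IAO charge.

Let us look at where H5 stands between O5 and C9, and where N8 stands between C11 and C2. At 50% of the stretch of the path in which the bonds change the electronic energy at B3LYP-D3(BJ)/def2-SVP in the gas phase is 66.6 kcal/mol above the complex of the two partners, with H5-C9 at 1.30 Å (bond order 0.50), N8-C2 at 1.58 Å (0.77), C6-O1 at 2.12 Å (0.30), O5-H5 at 1.45 Å (0.28), C11-N8 at 1.75 Å (0.63).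

Where does the saddle itself lie, and how high is it? The transition state lies at 51% of the stretch of the path in which the bonds change. The climb to it comes out as a barrier in electronic energy above the complex of the two partners at B3LYP-D3(BJ)/def2-SVP in the gas phase that comes to 66.6 kcal/mol. Beside it stands a barrier in electronic energy above the complex of the two partners at ωB97M-V/def2-TZVP//B3LYP-D3(BJ)/def2-SVP in the gas phase that comes to 70.8 kcal/mol. The blind forecast of 65.0 kcal/mol for the barrier in electronic energy above the complex of the two partners at B3LYP-D3(BJ)/def2-SVP in the gas phase was 1.6 kcal/mol too low, which counts as a hit. As for the position of the saddle, the blind forecast that the transition state would be late does not hold: judged by how far the bond changes have come, the transition state is central.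

What do the two bonds at H5 do? Along the path O5-H5 and H5-C9 change together. And the two new bonds to the heavy atoms of the carbonyl compound? N8-C2 reaches half of its change at 33% of the stretch of the path in which the bonds change, and C6-O1 reaches half of its change at 58% of that stretch. Along the path C6-O1 lags behind N8-C2.

Next we compare the two bonds that break. At the transition state, C11-N8 is less advanced than O5-H5. The blind forecast that O5-H5 would change before C11-N8 along the path has the numbers leaning in its favour: they put O5-H5 ahead, though not by enough on every measure for a firm call. Then comes the shape of the whole path. The forecast that the path would run in two stages does not hold: the path runs in one stage.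

Past the saddle, we keep our eyes on the ring closure at C6-O1 and on what remains of C11-N8. At 74% of the stretch of the path in which the bonds change the electronic energy at B3LYP-D3(BJ)/def2-SVP in the gas phase is 50.3 kcal/mol above the complex of the two partners, with H5-C9 at 1.11 Å (bond order 0.86), N8-C2 at 1.46 Å (0.95), C6-O1 at 1.90 Å (0.66), O5-H5 at 2.00 Å (0.04), C11-N8 at 2.05 Å (0.30). At 74% of that stretch the path is not yet at its end: the energy there lies 39.1 kcal/mol above the minimum at the product end of the path. The calculation gives a reaction energy of 11.2 kcal/mol in electronic energy between the minima at the two ends of the path at B3LYP-D3(BJ)/def2-SVP in the gas phase.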